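Let us start with what we can read off the board: `C[N-:6][N+:2]#[C:9]C(F)(F)F` on the left and `CC(C)O[CH:8]=[CH2:1]` on the right. In the left-hand molecule N6 carries a methyl group and the formal negative charge. N2 in the middle carries the formal positive charge, and C9 at the other end carries the trifluoromethyl group and is joined to N2 by a triple bond. In the right-hand molecule C8 carries the oxygen of the isopropoxy group, and C1 is a methylene end, with a double bond between these two carbons.

The two ends on the left can meet the two ends on the right in two ways, and each way closes a ring of five atoms. We write the substituted carbon at nitrogen path as `C[N-:6][N+:2]#[C:9]C(F)(F)F.CC(C)O[CH:8]=[CH2:1]>>CC(C)O[C@H:8]1[N:6](C)[N:2]=[C:9](C(F)(F)F)[CH2:1]1`. Here C9-C1 forms and N6-C8 forms, which gives `CC(C)O[C@@H:8]1[CH2:1][C:9](C(F)(F)F)=[N:2][N:6]1C`, with the oxygen-bearing carbon bound to N6. We write the substituted carbon at carbon path as `C[N-:6][N+:2]#[C:9]C(F)(F)F.CC(C)O[CH:8]=[CH2:1]>>CC(C)O[C@H:8]1[C:9](C(F)(F)F)=[N:2][N:6](C)[CH2:1]1`. Here C9-C8 forms and N6-C1 forms, which gives `CC(C)O[C@@H:8]1[CH2:1][N:6](C)[N:2]=[C:9]1C(F)(F)F`, with the oxygen-bearing carbon bound to C9. In either drawing C1-C8 drops to a single bond, and C9-N2 is drawn triple on the left of the arrow and double on the right.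

What should we look for at this fork? The forecaster reasoned that the trifluoromethyl group would pull density out of the dipole and lower its empty orbital. It expected that orbital to sit mostly on C9, and it thought that N6 would be the nucleophilic end. The oxygen lone pair was thought to push density onto C1. The forecaster argued that C9 should pair with C1 and that N6 should pair with C8. It reasoned that the rival pairing would put C9 onto the less nucleophilic C8. The forecaster expected that the substituted carbon at nitrogen path would have the lower barrier. It also guessed a size for the gap.

Now we need energies. The setting, unless another is named: electronic energy, ωB97M-V/def2-TZVP//B3LYP-D3(BJ)/def2-SVP, the gas phase, with a barrier measured from the separated molecules. On the ordering of the two barriers: the blind forecast that the substituted carbon at nitrogen path would have the lower barrier holds: the barrier in electronic energy above the separated molecules at ωB97M-V/def2-TZVP//B3LYP-D3(BJ)/def2-SVP in the gas phase on the substituted carbon at nitrogen path, 6.4 kcal/mol, is lower than that on the substituted carbon at carbon path, 8.8 kcal/mol. The blind forecast of 4.0 kcal/mol for the gap by which the substituted carbon at nitrogen path would lie below the other, both barriers taken in electronic energy above the separated molecules at ωB97M-V/def2-TZVP//B3LYP-D3(BJ)/def2-SVP in the gas phase, came out 1.6 kcal/mol too large, which counts as a hit.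

Next we walk each path to its transition state, where the reacting atoms form a ring of five atoms. Bond orders are Wiberg bond orders in the IAO basis, at B3LYP-D3(BJ)/def2-SVP. We take the substituted carbon at nitrogen path and ask about each new bond in turn. C9-C1 has covered 25% of the way to its product bond order at the transition state of the substituted carbon at nitrogen path, and N6-C8 has covered 10% of the way to its product bond order. We ask the same of the substituted carbon at carbon path. C9-C8 has covered 24% of the way to its product bond order at the transition state of the substituted carbon at carbon path, and N6-C1 has covered 25% of the way to its product bond order. N6-C1 and C9-C8 are about equally far along at the transition state of the substituted carbon at carbon path. Where on the path do these two saddle points lie? The transition state is early in both paths.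

With both paths on the board, the substituted carbon at nitrogen path is favoured over the substituted carbon at carbon path, of the paths computed. In numbers, the barrier in electronic energy above the separated molecules at ωB97M-V/def2-TZVP//B3LYP-D3(BJ)/def2-SVP in the gas phase of the substituted carbon at nitrogen path lies 2.4 kcal/mol below that of the substituted carbon at carbon path.

What sets the two transition states apart? We begin with how far the new bonds have come. The mean share of their change in bond order that the two forming bonds have made at the transition state of the substituted carbon at carbon path, 25%, is larger than that at the transition state of the substituted carbon at nitrogen path, 18%. And how evenly do the two new bonds share that progress? The synchronicity at the transition state of the substituted carbon at nitrogen path, 0.58, is smaller than that at the transition state of the substituted carbon at carbon path, 0.98.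

Now we turn to the two products. The reaction energy in electronic energy between the separate, relaxed molecules of the two sides at ωB97M-V/def2-TZVP//B3LYP-D3(BJ)/def2-SVP in the gas phase on the substituted carbon at nitrogen path, -75.0 kcal/mol, is lower than that on the substituted carbon at carbon path, -69.1 kcal/mol.

And what do the two barriers look like with the method used for the geometries? The barrier in electronic energy above the separated molecules at B3LYP-D3(BJ)/def2-SVP in the gas phase on the substituted carbon at carbon path, 3.4 kcal/mol, is higher than that on the substituted carbon at nitrogen path, -0.3 kcal/mol.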